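Note to self, start with the groups at the reacting atoms in `[CH:9]#[N+:8][CH2-:1].CC[N:7]=[C:2](C)C>>CC[N:7]1[CH2:1][N:8]=[CH:9][C:2]1(C)C`: C2 carries two methyl groups, N7 an ethyl group, C9 one hydrogen and C1 two hydrogens. As drawn, from left to right, this step is a 1,3-dipolar cycloaddition of a nitrile ylide to an imine. The nitrile ylide `[CH:9]#[N+:8][CH2-:1]` is a chain of three atoms: C9 is triple-bonded to N8, which bears the formal plus charge, and N8 is singly bonded to C1, which bears the formal minus charge. The imine `CC[N:7]=[C:2](C)C` has its double bond between N7 and C2. The product `CC[N:7]1[CH2:1][N:8]=[CH:9][C:2]1(C)C` carries no formal charges and is a five-membered ring of N7, C1, N8, C9 and C2. New on the product side are C9-C2 and C1-N7. C2-N7 drops to a single bond. Between C9 and N8 the product has a double bond where the ylide has a triple bond. Each reaction energy is taken between the separate, relaxed molecules of the two sides; both levels are run on one set of geometries, from B3LYP-D3(BJ)/def2-SVP; the comparison is of electronic energies in the gas phase. At B3LYP/def2-SVP this step's reaction energy is -51.5 kcal/mol; at B3LYP-D3(BJ)/def2-SVP it is -59.2 kcal/mol; the shift is -7.7 kcal/mol. Over 45 counted steps of this class, the same change of level shifts the reaction energy by -6.8 kcal/mol in the median, by -8.8 kcal/mol to -5.6 kcal/mol in eight of ten; among those counted, this step lies inside that span. As to a further step of the class, take 6.8 kcal/mol off its reaction energy at B3LYP/def2-SVP to estimate the one at B3LYP-D3(BJ)/def2-SVP; 2.0 kcal/mol is the margin (how far that span reaches from its median); what the margin covers is the shift's spread among the counted steps, not the error of either level. Worked on this step, -51.5 kcal/mol less 6.8 kcal/mol makes -58.3 kcal/mol, against -59.2 kcal/mol at B3LYP-D3(BJ)/def2-SVP; the difference, 0.9 kcal/mol, is inside the margin.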